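I start with the two molecules as drawn. One is `[H]/[N:7]=[C:9](/C)O`. Its C9 carries a methyl group and a hydroxyl group and is double-bonded to N7, which bears one hydrogen. The other is `C[CH:8](C)[CH3:5]`. Its C8 carries H8 and three carbon neighbours; one of these is C5, a methyl carbon, and H5 sits on it.

Now the products. They are `[CH2:5]=[C:8](C)C` and `C[CH:9]([NH2:7])O`. H8 ends up on C9 and H5 ends up on N7. I write the bonds down one by one. C9-H8 forms. N7-H5 forms. H8-C8 breaks. H5-C5 breaks. C8-C5 rises to a double bond. C9-N7 drops to a single bond. Two hydrogens on neighbouring carbons pass to the two ends of a double bond, all in the same step.

I count the reacting atoms: C9, N7, H5, C5, C8, H8. At the saddle point they form a ring of six atoms.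

The saddle point and the minima on both sides were optimised at B3LYP-D3(BJ)/def2-SVP. Every other level here is a single point on those structures. What is open? How high is the barrier at the level of the geometries? What does the dispersion term do to it? What does each of the other levels do to it?

I need a convention before any energy: unless something else is named, an energy here is an electronic energy at B3LYP-D3(BJ)/def2-SVP in the gas phase, and a barrier is counted from the separated molecules.

Shifts come before barriers. I begin with the dispersion term, and the calculation says that at B3LYP-D3(BJ)/def2-SVP, in electronic energy, the D3(BJ) dispersion term lowers the barrier, counted from the separated molecules, by 6.2 kcal/mol. Then the next level by name: set against B3LYP-D3(BJ)/def2-SVP, M06-2X/def2-TZVP//B3LYP-D3(BJ)/def2-SVP raises the barrier, counted from the separated molecules, by 8.5 kcal/mol, both in electronic energy in the gas phase. Then the remaining one: set against B3LYP-D3(BJ)/def2-SVP, ωB97M-V/def2-TZVP//B3LYP-D3(BJ)/def2-SVP raises the barrier, counted from the separated molecules, by 9.4 kcal/mol, both in electronic energy in the gas phase.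

Now the barriers themselves, in that order of levels. The starting value is a barrier of 50.5 kcal/mol in electronic energy above the separated molecules at B3LYP-D3(BJ)/def2-SVP in the gas phase. With the dispersion term left out, the computed value is a barrier of 56.7 kcal/mol in electronic energy above the separated molecules at B3LYP/def2-SVP//B3LYP-D3(BJ)/def2-SVP in the gas phase. Next I note a barrier of 59.0 kcal/mol in electronic energy above the separated molecules at M06-2X/def2-TZVP//B3LYP-D3(BJ)/def2-SVP in the gas phase. The list of barriers closes with a barrier of 59.9 kcal/mol in electronic energy above the separated molecules at ωB97M-V/def2-TZVP//B3LYP-D3(BJ)/def2-SVP in the gas phase.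

The reaction energies get their own paragraph, same order. For the geometries' own level I write down a reaction energy of 15.1 kcal/mol in electronic energy between the separate, relaxed molecules of the two sides at B3LYP-D3(BJ)/def2-SVP in the gas phase. Next stands a reaction energy of 14.9 kcal/mol in electronic energy between the separate, relaxed molecules of the two sides at B3LYP/def2-SVP//B3LYP-D3(BJ)/def2-SVP in the gas phase. Then comes a reaction energy of 13.1 kcal/mol in electronic energy between the separate, relaxed molecules of the two sides at M06-2X/def2-TZVP//B3LYP-D3(BJ)/def2-SVP in the gas phase. The remaining entry is a reaction energy of 13.8 kcal/mol in electronic energy between the separate, relaxed molecules of the two sides at ωB97M-V/def2-TZVP//B3LYP-D3(BJ)/def2-SVP in the gas phase.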